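What happens, bond by bond, when the two molecules of `C1C[C:8](=[O+:4][O-:2])C1.Clc1ccccc1C[OH:6]>>Clc1ccccc1C[O:6][C:8]1([O:4][OH:2])CCC1` meet?

Three bonds are drawn as changing: C8-O6 forms, O2-H6 forms, and O6-H6 breaks. As drawn, from left to right, this step is an addition of the O-H bond of a single water or alcohol molecule across a carbonyl oxide, computed in the gas phase. Partner A is `[O-:2][O+:4]=[C:8]1CCC1`, which bears O2, O4 and C8, and partner B is `[OH:6]Cc1ccccc1Cl`, which bears H6 and O6.

Look at partner A now. It carries a four-membered carbon ring. One ring carbon, C8, is doubly bonded to O4, which bears a formal plus charge, and O4 is bonded to O2, which bears a formal minus charge. Going to the product, C8-O4 drops to a single bond. In partner B, O6 bears H6 and a methylene group, and that group sits on a benzene ring with a chlorine on the neighbouring ring carbon. In the product, C8 holds both O4 and O6, and O2 holds the former H6.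

That leaves several open questions. Does one saddle point carry all of this? How long are the bonds there, and how far has each one come? Which partner gives electrons? How high does the saddle point lie, and where does the step end?

Begin with the geometry. The saddle point, with a single imaginary frequency of 550i cm-1, shows 2.01 Å for C8-O6 and 1.35 Å for O2-H6 and 1.12 Å for O6-H6 at the transition state. The path starts from O6-H6 measuring 0.99 Å at the reactant end of the path, and its other end has C8-O6 measuring 1.40 Å at the product end of the path and O2-H6 measuring 0.97 Å. What moves in the imaginary mode? Of the stretching of the three forming and breaking bonds in the imaginary mode, O2-H6 makes up 59%, and of the stretching of the three forming and breaking bonds in the imaginary mode, O6-H6 makes up 31%.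

To judge how far each bond has come, we need a scale: the bond orders are of Wiberg's kind, in the IAO basis and the charges are IAO charges, at B3LYP-D3(BJ)/def2-SVP. The saddle point has C8-O6 with a bond order of 0.33 at the transition state, O2-H6 with a bond order of 0.35 and O6-H6 with a bond order of 0.54. The drawn double bond appears as C8-O4 with a bond order of 1.34. The three forming and breaking bonds have made 30% of their change in bond order on average, and the transition state is early. Along the path the bonds change in one stage. For the hydrogen in transit, along the path O2-H6 and O6-H6 change together.

Now the electrons. The saddle point carries a net charge of -0.02 e on partner A at the transition state and a net charge of 0.02 e on partner B at the transition state. On the orbital side, the gap from the HOMO of partner A to the LUMO of partner B at B3LYP-D3(BJ)/def2-SVP, 5.2 eV, is larger than the gap from the HOMO of partner B to the LUMO of partner A at B3LYP-D3(BJ)/def2-SVP, 4.9 eV.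

Last come the energies. For these, unless the sentence names something else, read every energy as electronic energy at PBE0-D3(BJ)/def2-TZVP on geometries from B3LYP-D3(BJ)/def2-SVP in the gas phase and every barrier as measured from the separated molecules. The calculation gives a barrier of -5.7 kcal/mol in electronic energy above the separated molecules at PBE0-D3(BJ)/def2-TZVP//B3LYP-D3(BJ)/def2-SVP in the gas phase. The same saddle point also has a barrier of 10.4 kcal/mol in electronic energy above the complex of the two partners at PBE0-D3(BJ)/def2-TZVP//B3LYP-D3(BJ)/def2-SVP in the gas phase. The minus sign means that the saddle point lies below the separated molecules, which first bind to a complex 16.1 kcal/mol below them.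

Where does the step end? Its end point comes with a -47.6 kcal/mol reaction energy in electronic energy between the separate, relaxed molecules of the two sides at PBE0-D3(BJ)/def2-TZVP//B3LYP-D3(BJ)/def2-SVP in the gas phase.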